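What has to happen to the bonds in `C[N-:7][N+:5]#[C:9]C(F)(F)F.CCC[CH:8]=[CH2:1]>>CCC[C@@H:8]1[C:9](C(F)(F)F)=[N:5][N:7](C)[CH2:1]1`, and how high is the barrier to it?

Two bonds have to be made, C9-C8 and N7-C1. Nothing has to break outright, but C9-N5 drops to a double bond and C8-C1 drops to a single bond. N7-N5 is drawn single on both sides of the arrow.

Now read the partners atom by atom. Start with `C[N-:7][N+:5]#[C:9]C(F)(F)F`. A methyl group sits on N7, N7 is joined to N5, N5 is triple-bonded to C9, and C9 carries the trifluoromethyl group. N7 bears the formal negative charge and N5 the formal positive one. This chain of three atoms is a nitrile imine, and its two ends are N7 and C9. The other partner, `[CH2:1]=[CH:8]CCC`, is a terminal alkene: C1 is its methylene end, and C8 is the inner alkene carbon, which carries the propyl chain.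

Next, join end to end. C9 bonds to C8, N7 bonds to C1, and the three atoms of one partner and the two of the other close up. The product is `CCC[C@H:8]1[CH2:1][N:7](C)[N:5]=[C:9]1C(F)(F)F`, and it has a ring of five atoms as drawn. Going round that ring, we meet C8, C9, N5, N7 and C1. N5 and N7 carry no formal charge in it. C9 keeps the trifluoromethyl group and N7 keeps its methyl group. C8 carries the propyl chain and one hydrogen, and it is the one stereocentre as drawn. At the saddle point the reacting atoms form a ring of five atoms, and C9-C8 and N7-C1 form in the same step.

So how high is the barrier?

Each number in a solvent rests on single points at the gas-phase geometries, in electronic energy at B3LYP-D3(BJ)/def2-SVP, and is set against the gas phase; the barrier is counted from the complex of the two partners; up to 0.5 kcal/mol counts as about the same.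

For this step the calculation finds a barrier of 7.8 kcal/mol in the gas phase.

With the conductor-like model, acetonitrile raises the barrier by 1.3 kcal/mol; toluene raises it by 0.7 kcal/mol.

With SMD, acetonitrile raises the barrier by 1.6 kcal/mol; toluene raises it by 1.0 kcal/mol.

Which of the two continuum models is used, the conductor-like one or SMD, moves the barrier by no more than 0.5 kcal/mol for either solvent.

Charges are IAO charges.

The labelled atoms are N7, N5 and C9 of the nitrile imine chain and C8 and C1 of the alkene, and at them C9-C8 and N7-C1 form, C9-N5 drops to a double bond, C8-C1 drops to a single bond, and N7-N5 is drawn single on both sides.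

Signs aside, the labelled atoms bear 0.19 e less charge at the transition state than at the reactant end of the path.

In every 100 steps computed alike whose labelled atoms bear over 0.10 e less charge, signs aside, at the transition state, acetonitrile in the conductor-like model lowers the barrier in 31, raises it in 31 and leaves it about the same in 38: this step belongs to the 31 with the higher barrier; in SMD acetonitrile raises this step's barrier.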